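What do people actually mean by "the barrier" for `COC(=O)[C:3]1=[CH:11][C@@H:6]2[C:2](=O)[O:10][C@H:5]1[C:1](C(C)=O)=[CH:7]2>>COC(=O)[c:3]1[cH:11][cH:6][cH:7][c:1](C(C)=O)[cH:5]1.O=[C:2]=[O:10]`?

Start with the bonds. Two bonds have to break, C6-C2 and C5-O10, and the drawing shows none forming. The bridge holding C2 and O10 leaves as carbon dioxide, and O10-C2 rises to a double bond. The six carbons C1, C5, C3, C11, C6 and C7 remain as a benzene ring, with the ester group on C3 and the acetyl group on C1.

The step drawn here, read from left to right, is a retro-Diels-Alder loss of carbon dioxide from the bicyclic adduct of a 2-pyrone and an alkyne.

Now your question splits into smaller ones. How high is the saddle point? Which kind of energy is being quoted? From which minimum does the count start? Let us take them patiently, one at a time.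

First we need a convention: barriers are counted from the reactant at its lowest located minimum; unless something else is named they are given in electronic energy, in the gas phase, at ωB97M-V/def2-TZVP//B3LYP-D3(BJ)/def2-SVP. On that footing, the step has a barrier of 19.6 kcal/mol in electronic energy above the reactant at its lowest located minimum at ωB97M-V/def2-TZVP//B3LYP-D3(BJ)/def2-SVP in the gas phase.

Then we walk through the kinds of energy. Including vibrational zero-point motion, the step has a barrier of 17.8 kcal/mol in electronic energy with zero-point energy above the reactant at its lowest located minimum at ωB97M-V/def2-TZVP//B3LYP-D3(BJ)/def2-SVP in the gas phase. Enthalpy is the next kind, and here the step has a barrier of 17.9 kcal/mol in enthalpy above the reactant at its lowest located minimum at ωB97M-V/def2-TZVP//B3LYP-D3(BJ)/def2-SVP in the gas phase.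

The free energy of activation is the free-energy difference between the saddle point and the starting minimum, the quantity that enters the rate constant in transition-state theory. For this step the calculation finds a barrier of 17.8 kcal/mol in free energy (harmonic, 1 atm) above the reactant at its lowest located minimum at ωB97M-V/def2-TZVP//B3LYP-D3(BJ)/def2-SVP in the gas phase. The same change can be read as a shift: going from electronic energy to free energy (harmonic, 1 atm) at B3LYP-D3(BJ)/def2-SVP in the gas phase lowers the barrier, counted from the reactant at its lowest located minimum, by 1.8 kcal/mol.

What about the treatment of low modes? Here the step has a barrier of 17.7 kcal/mol in free energy (low modes after Grimme, 1 atm) above the reactant at its lowest located minimum at ωB97M-V/def2-TZVP//B3LYP-D3(BJ)/def2-SVP in the gas phase.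

The standard state is the last choice of this kind. The harmonic treatment then gives a barrier of 17.8 kcal/mol in free energy (harmonic, 1 M) above the reactant at its lowest located minimum at ωB97M-V/def2-TZVP//B3LYP-D3(BJ)/def2-SVP in the gas phase. The Grimme treatment gives a barrier of 17.7 kcal/mol in free energy (low modes after Grimme, 1 M) above the reactant at its lowest located minimum at ωB97M-V/def2-TZVP//B3LYP-D3(BJ)/def2-SVP in the gas phase.

Where else can the count start? The path has a minimum of its own at its reactant end, a second starting point beside the one used so far. That start gives a barrier of 17.9 kcal/mol in electronic energy above the minimum at the reactant end of the path at ωB97M-V/def2-TZVP//B3LYP-D3(BJ)/def2-SVP in the gas phase.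

Finally, where does the step lead? The step has a -53.8 kcal/mol reaction energy in electronic energy between the minima at the two ends of the path at B3LYP-D3(BJ)/def2-SVP in the gas phase. The step also has a -48.8 kcal/mol reaction energy in electronic energy between the minima at the two ends of the path at ωB97M-V/def2-TZVP//B3LYP-D3(BJ)/def2-SVP in the gas phase.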